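Which bonds have to be made and broken in `CO[c:6]1[cH:2][cH:7]c(=O)o[cH:8]1.CO[C:5]#[CH:9]>>CO[C:6]1=[CH:2][C@@H:7]2C(=O)O[C@H:8]1[CH:9]=[C:5]2OC`, and what sits at the reacting atoms?

The step drawn here, read from left to right, is a Diels-Alder reaction of a 2-pyrone with an alkyne.

Two bonds have to be made, C7-C5 and C8-C9, and the drawing marks none that breaks. Now look at the two partners. The pyrone `CO[c:6]1[cH:2][cH:7]c(=O)o[cH:8]1` is a ring of five carbons and one oxygen. Its reacting atom C7 carries a hydrogen and is joined to the carbonyl carbon of the ring, and its reacting atom C8 carries a hydrogen and is joined to the ring oxygen. The alkyne `[CH:9]#[C:5]OC` has a methoxy group on C5 and a hydrogen on C9. In the ring, C7-C2 and C6-C8 are the double bonds of the diene, C2-C6 is the single bond between them, and C6 bears a second methoxy group. On the product side, C7-C2 and C6-C8 are single bonds, and C2-C6 is a double bond. The triple bond C5-C9 has become a double bond. In the product `CO[C:5]1=[CH:9][C@@H:8]2OC(=O)[C@H:7]1[CH:2]=[C:6]2OC`, three bridges link C7 and C8: one through C2 and C6, one through C5 and C9, and one through the carbonyl carbon and the ring oxygen.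

As its zero a barrier has the separated molecules; all barriers rest on electronic energies from B3LYP-D3(BJ)/def2-SVP; no structure was relaxed in a solvent model: each such model acts on the gas-phase geometries as they are. This step has a barrier of 17.3 kcal/mol in the gas phase and one of 18.4 kcal/mol in a conductor-like polarizable continuum model of acetonitrile; that makes a shift of +1.1 kcal/mol. With 389 steps of this class counted, eight of ten shifts lie from +0.4 kcal/mol to +2.2 kcal/mol, around a median of +1.3 kcal/mol; this step is one of the counted; it lies within that span. Where a further step of this class comes in, add 1.3 kcal/mol to its barrier in the gas phase to estimate the one in the conductor-like model of acetonitrile; that estimate has a margin of 0.9 kcal/mol, the farthest that the span runs from its median; that margin is on the change of medium alone; with 0.9 kcal/mol of margin on 1.3 kcal/mol, eight cases of ten share the sign of the shift, while its size runs from +0.4 kcal/mol to +2.2 kcal/mol. Taking this step as the case, 17.3 kcal/mol plus 1.3 kcal/mol is 18.6 kcal/mol; the barrier computed in the conductor-like model of acetonitrile is 18.4 kcal/mol; the two lie 0.2 kcal/mol apart, inside the margin; with nothing added the gap would be 1.1 kcal/mol.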